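`CC(=O)OC[C:5]1=[CH:4][CH2:8][C:1]1=O`

Which changes do C1-C8, C1-C5, C4-C8 and C5-C4 undergo in `CC(=O)OC[C:5]1=[CH:4][CH2:8][C:1]1=O>>CC(=O)OC[C:5]([CH:4]=[CH2:8])=[C:1]=O`, and what does the barrier of this step come to in two kinds of calculation?

As drawn, from left to right, this step is an electrocyclic ring opening of a cyclobutenone to a vinylketene.

C1-C8 has to break, and it is the one bond that does. No bond forms between atoms that were apart: the three other changes lie in bonds already present. C1-C5 rises to a double bond, C4-C8 rises to a double bond, and C5-C4 drops to a single bond.

The reactant holds a four-membered ring made of carbon alone. C1 is the carbonyl carbon of that ring, with its oxygen doubly bonded, and it is joined to both C5 and C8. C5 and C4 are the two alkene carbons. C4 bears one hydrogen, and C8 is a methylene carbon with two hydrogens, bonded to both C4 and C1. The one substituent stands on C5: an acetoxymethyl group, a methylene carbon joined to the oxygen of an acetate ester. None of the bonds of that group changes in this step, and the hydrogens stay where they are drawn.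

The product is open-chained. C1 now bears its oxygen and a double bond to C5, a ketene unit, while C5 bears the acetoxymethyl group and a vinyl group made up of C4 and C8, with C8 as its methylene end.

Barriers from the reactant at its lowest located minimum, in electronic energy, in the gas phase, on geometries optimised at B3LYP-D3(BJ)/def2-SVP.

From B3LYP-D3(BJ)/def2-SVP to B3LYP-D3(BJ)/def2-TZVP this step's barrier goes from 26.1 kcal/mol to 24.0 kcal/mol: by -2.1 kcal/mol.

For that change the class's median is -1.3 kcal/mol over 578 steps computed alike; eight of ten lie between -2.1 kcal/mol and -0.7 kcal/mol; this step lies at the lower edge of that span.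

In eight of ten or more of these steps the class's median, added to the barrier at B3LYP-D3(BJ)/def2-SVP, gave the barrier at B3LYP-D3(BJ)/def2-TZVP to within 0.8 kcal/mol: on a next step of the class computed alike allow for that much.

On this step itself 26.1 kcal/mol with the median added gives 24.8 kcal/mol, 0.8 kcal/mol from the 24.0 kcal/mol at B3LYP-D3(BJ)/def2-TZVP: within that allowance.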